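`Fc1cccc([N:7]=[N+:9]=[N-:4])c1.c1cc([C:3]#[CH:2])co1`

The azide group is a chain of three nitrogen atoms. N7, at one end of the chain, is bonded to a benzene ring; N9 stands in the middle and bears the formal positive charge; N4, at the open end, bears the formal negative charge and carries no substituent. The fluorine atom stands on the benzene ring, two ring bonds away from the carbon that holds N7. The alkyne is a terminal one: C2 carries a hydrogen atom, and C3 is bonded to a carbon atom of a furan ring.

The step as drawn is `Fc1cccc([N:7]=[N+:9]=[N-:4])c1.c1cc([C:3]#[CH:2])co1>>Fc1cccc(-[n:7]2[n:9][n:4][c:3](-c3ccoc3)[cH:2]2)c1`. As drawn, from left to right, this step is a 1,3-dipolar cycloaddition of an azide to an alkyne. Two bonds form, N7-C2 and N4-C3. The drawn product holds a new five-membered ring of three nitrogen atoms and two carbon atoms. In it, the benzene ring stays on N7 and the furan ring stays on C3, so the two substituents sit on ring atoms joined through C2. C2 keeps its hydrogen atom and lies between N7 and C3. C2-C3 is a triple bond in the alkyne and a ring bond in the product; N9-N4 belongs to the azide chain on one side and to the ring on the other.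

The path of this step can be followed through the two new bonds. Energies are given in electronic energy at B3LYP-D3(BJ)/def2-SVP in the gas phase and a barrier is counted from the complex of the two partners, unless something else is named. Bond orders are Wiberg bond orders in the IAO basis. N7-C2 and N4-C3 are the two distances to look at. 1% of the way along the stretch of the path in which the bonds change, the electronic energy at B3LYP-D3(BJ)/def2-SVP in the gas phase lies 13.8 kcal/mol above the complex of the two partners; N7-C2 measures 2.46 Å (bond order 0.07), N4-C3 measures 2.58 Å (0.06). The path runs in one stage.

Where does the transition state lie? The transition state comes at 31% of the stretch of the path in which the bonds change. The height of that saddle point comes out as a barrier of 20.2 kcal/mol above the complex of the two partners, in electronic energy at B3LYP-D3(BJ)/def2-SVP in the gas phase. Beside it stands a barrier of 24.3 kcal/mol above the complex of the two partners, in electronic energy at ωB97M-V/def2-TZVP//B3LYP-D3(BJ)/def2-SVP in the gas phase. How far have the bond changes come at that point? Judged by how far the bond changes have come at the transition state, 22% on average (under 40% early, over 60% late), the transition state is early; the per cent of the stretch says where it lies on the way, which is another measure.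

Then N7-C2 and N4-C3 are the bonds to look at again. 98% of the way along the stretch of the path in which the bonds change, the electronic energy at B3LYP-D3(BJ)/def2-SVP in the gas phase lies 43.8 kcal/mol below the complex of the two partners; N7-C2 measures 1.47 Å (bond order 1.16), N4-C3 measures 1.42 Å (1.22). The path goes on beyond the point at 98% of that stretch: the energy there is still 21.4 kcal/mol above the minimum at the product end of the path. The calculation gives a reaction energy that comes to -65.2 kcal/mol between the minima at the two ends of the path, in electronic energy at B3LYP-D3(BJ)/def2-SVP in the gas phase.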